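The pentafluorophenyl member: `C/[C:4](c1c(F)c(F)c(F)c(F)c1F)=[S+:8]\[O-:2].C[C:9]#[C:1]Br>>C[C@@:4]1(c2c(F)c(F)c(F)c(F)c2F)[S:8][O:2][C:1](Br)=[C:9]1C`. The 4-bromophenyl member: `C/[C:4](c1ccc(Br)cc1)=[S+:8]\[O-:2].C[C:9]#[C:1]Br>>C[C@:4]1(c2ccc(Br)cc2)[S:8][O:2][C:1](Br)=[C:9]1C`. Read from left to right, both reactions drawn here are of one class: each is a 1,3-dipolar cycloaddition of a sulfine (a thiocarbonyl oxide) to an alkyne.

The one change between the two structures is the aryl group on C4. The pentafluorophenyl member has a benzene ring with fluorine on all five free ring positions; the 4-bromophenyl member has a benzene ring with one bromine atom, opposite the point of attachment. Either ring is bonded directly to C4, and C4 is a reacting atom that takes on a new bond. Everything else in the two drawings is the same. In each sulfine, C4 also carries a methyl group and is double-bonded to S8, and S8 is bonded to O2. As drawn, S8 has a formal positive charge and O2 a formal negative charge. The partner is the same bromoalkyne in both reactions, with a triple bond between C9 and C1, a methyl group on C9 and a bromine atom on C1.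

Two bonds form, C4-C9 and O2-C1, and none breaks, so the two molecules join with no atom lost. C4-S8 drops to a single bond, and C9-C1 drops to a double bond. Each product has a five-membered ring made up of C4, S8, O2, C1 and C9. In that ring, C4 is a stereocentre bearing the methyl group and the aryl group, C1 keeps its bromine atom, and C9 keeps its methyl group.

The barriers are given at B3LYP-D3(BJ)/def2-SVP, in the gas phase, all of them; a barrier means, for both members, the height above the separated molecules; both kinds of energy are computed on one set of geometries, optimised at B3LYP-D3(BJ)/def2-SVP, with the harmonic frequencies from there; a gap is called only where it is larger than 1.0 kcal/mol; the free energies are for 298.15 K, each molecule taken as an ideal gas at 1 atm; from two separated molecules a barrier in free energy also counts the free motion that is lost when the two move as one at the saddle point, which the electronic energy leaves out. The pentafluorophenyl member's barrier stands at 15.7 kcal/mol and the 4-bromophenyl member's at 13.9 kcal/mol in electronic energy: the two lie 1.8 kcal/mol apart, and the 4-bromophenyl member has the lower barrier. The barriers in free energy are 29.8 kcal/mol for the pentafluorophenyl member and 27.6 kcal/mol for the 4-bromophenyl member; the gap is 2.2 kcal/mol, and the lower barrier is the 4-bromophenyl member's. With the change of the kind of energy the pentafluorophenyl member's barrier moves by +14.1 kcal/mol and the 4-bromophenyl member's by +13.7 kcal/mol: the gap (the 4-bromophenyl member's barrier less the pentafluorophenyl member's) goes from -1.8 kcal/mol to -2.2 kcal/mol and so moves by 0.4 kcal/mol. With 562 pairs of 457 reactions of this class counted, by size, the median move is 13.5 kcal/mol for a barrier and 0.4 kcal/mol for a gap, and eight gaps of ten move by 0.7 kcal/mol or less; counted over the 276 pairs whose gap is called in electronic energy: the same order in free energy in 221, the other order in none, too close to call in 55; this pair is among those counted. Where a further pair of the class comes in, the gap in electronic energy carries over to free energy as it is, within 0.7 kcal/mol in eight cases of ten; the barriers themselves move at least twice as far: 13.5 kcal/mol in the median against 0.4 kcal/mol; none of these numbers says how accurate the harmonic treatment is. For this pair the gap's move is 0.4 kcal/mol: within the 0.7 kcal/mol that covers eight cases of ten; the order of the two holds, with the 4-bromophenyl member the lower in electronic energy as in free energy.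

How often such an estimate holds was counted on some computed cases of the class; for further cases it may hold less often.

The def2-SVP basis is too small for the bonds of oxidised sulfur. With the geometries unchanged, a better level, ωB97M-V/def2-TZVP, gives electronic barriers of 25.9 kcal/mol for the pentafluorophenyl member and 23.4 kcal/mol for the 4-bromophenyl member.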